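`N#C[C:4]1=[C:8](C#N)[C@H:5]2[CH2:6][CH2:1][C@@H:7]1[CH:11]=[C:2]2c1ccoc1`

The bonds to name are C5-C6 and C7-C1, and the reaction as drawn carries their labels: `N#C[C:4]1=[C:8](C#N)[C@H:5]2[CH2:6][CH2:1][C@@H:7]1[CH:11]=[C:2]2c1ccoc1>>N#C[c:4]1[c:8](C#N)[cH:5][c:2](-c2ccoc2)[cH:11][cH:7]1.[CH2:6]=[CH2:1]`

As drawn, from left to right, this step is a retro-Diels-Alder loss of an alkene from a bicyclooctadiene to an arene.

What holds those two bonds in the reactant? C5 and C7 are the bridgehead carbons of the bicyclic skeleton, each with one hydrogen, and three two-carbon bridges join them. C6 and C1 form the saturated bridge, two methylene carbons. C8 and C4 form a bridge with a double bond, and each of them bears a cyano group. C2 and C11 form the third bridge, again with a double bond; C11 bears one hydrogen, and C2 bears a furan ring, attached through a carbon beta to the oxygen.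

What happens to the saturated bridge? C5-C6 and C7-C1 break, and the drawing shows no bond forming between atoms that were apart. C6 and C1 leave as ethene, and C1-C6 rises to a double bond.

What remains of the skeleton? The six carbons left form one six-membered ring, the arene of the product. Of its ring bonds, C5-C8, C5-C2, C4-C7 and C7-C11 are drawn single in the reactant, and C8-C4 and C11-C2 are drawn double there. The two cyano groups stand on neighbouring carbons, C4 and C8, and the furan ring stands on C2, para to C4.

No structure was relaxed in a solvent model: each such model acts on the gas-phase geometries as they are; the barriers told here are electronic energies, all at B3LYP-D3(BJ)/def2-SVP; a barrier is counted from the reactant at its lowest located minimum.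

For this step the calculation gives a barrier of 31.2 kcal/mol in the gas phase and of 30.6 kcal/mol in a conductor-like polarizable continuum model of toluene; the shift with the change of medium is -0.6 kcal/mol.

Across the 158 steps counted in this class, the shifts centre on a median of -0.4 kcal/mol, with eight of ten inside -0.6 kcal/mol to -0.1 kcal/mol; this step is one of the counted; it lies at the lower edge of that span.

Where a further step of this class comes in, its barrier in the gas phase less 0.4 kcal/mol stands for the one in the conductor-like model of toluene; the margin on that is 0.3 kcal/mol, the span's greatest distance from the median; the margin is on the shift alone, not on how true the continuum model is; the margin of this class is larger than half of its median shift (0.3 kcal/mol against 0.4 kcal/mol): in eight of ten counted steps the barrier shifts the same way, by -0.6 kcal/mol at one end and -0.1 kcal/mol at the other.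

With this step's own numbers the rule reads 31.2 kcal/mol less 0.4 kcal/mol, or 30.8 kcal/mol, beside 30.6 kcal/mol computed in the conductor-like model of toluene, so that 0.2 kcal/mol lies between the two, inside the margin; with nothing taken off the gap would be 0.6 kcal/mol.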